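What does this azimine do with this alkene, and what barrier comes out for the step in two kinds of calculation?

Start from the drawing, with the groups at the atoms that react: `C/[N:4]=[N+:6](\C)[N-:2]C(=O)C(F)(F)F.CO/[CH:5]=[CH:8]/C>>CO[C@H:5]1[N:4](C)[N:6](C)[N:2](C(=O)C(F)(F)F)[C@@H:8]1C`.

As drawn, from left to right, this step is a 1,3-dipolar cycloaddition of an azimine to an alkene.

The azimine is an open chain of three nitrogens, N4, N6 and N2. N4, at one end, carries a methyl group and is double-bonded to N6. N6, in the middle, carries a second methyl group and the formal positive charge. N2, at the other end, carries the formal negative charge and a trifluoroacetyl group: the carbonyl carbon of that group is bonded directly to N2, and the three fluorines sit on the carbon beyond it.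

The alkene has two carbons joined by a double bond, C5 and C8, each with one hydrogen. C5 carries a methoxy group through its oxygen, and C8 carries a methyl group. The double bond is drawn with these two groups trans.

Now the changes between the labelled atoms. N4-C5 forms and N2-C8 forms, so two new bonds join the molecules, each from one end of the nitrogen chain. N4-N6 drops to a single bond, and C5-C8 drops to a single bond. The drawing shows no bond that breaks.

The product has a new five-membered ring of three nitrogens and two carbons, in the sequence C5, N4, N6, N2, C8, and the formal charges on N6 and N2 are gone. N4 and N2 each now bear a ring carbon, while C5 and C8 keep their methoxy and methyl groups and are drawn as defined stereocentres. The transition state of this step has the exo shape. Endo and exo go by the alkene's methyl group here, and not by its ether group.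

Electronic energies in the gas phase, barriers from the separated molecules; both levels on geometries from B3LYP-D3(BJ)/def2-SVP. This step's barrier reads 6.4 kcal/mol at B3LYP-D3(BJ)/def2-SVP and 15.5 kcal/mol at ωB97M-V/def2-TZVP, a move by +9.1 kcal/mol. Eight of ten of the 154 steps of its class computed alike show a move between +5.4 kcal/mol and +9.5 kcal/mol, with a median of +7.6 kcal/mol: this step lies inside that span. What to allow for on a next step of this class computed alike: 2.2 kcal/mol around the barrier at B3LYP-D3(BJ)/def2-SVP with the class's median added, as in eight of ten or more of these steps. Tried on this step: 14.0 kcal/mol expected, 15.5 kcal/mol found at ωB97M-V/def2-TZVP: off by 1.5 kcal/mol, inside the allowance.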